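Given `C=[C:7]([C:3]#N)/[CH:8]=[N:9]/C>>C=[C:7]=[CH:8][N:9](C)[C:3]#N`, with N9-C3 to be made and C7-C3 to be broken, what does the step consist of, and what barrier does it have?

Its class: steps of two public data sets, computed anew, in which bonds between the same elements form, break and change their order in the same pattern.

The reactant is an open-chain imine. A methylene end is double-bonded to C7, C7 is singly bonded to C8, and C8 shares the imine double bond with N9. C7 has three neighbours: the methylene carbon, C8 and C3, the carbon of the cyano group. C8 bears one hydrogen. N9 has two neighbours, C8 and the carbon of a methyl group. Neither side of the arrow has a ring as drawn, and the two sides are isomers.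

Two bonds are exchanged: N9-C3 forms and C7-C3 breaks, which carries the cyano group from carbon C7 to nitrogen N9. The triple bond between C3 and its nitrogen stands on both sides of the arrow, and so does the double bond from C7 to the methylene end. Two further bonds change their order: C7-C8 rises to a double bond and C8-N9 drops to a single bond. Every hydrogen stays on its carbon. At the saddle point the reacting atoms form a ring of four atoms: C3, C7, C8 and N9.

The product is an allene and a cyanamide in one molecule. C7 now bears two double bonds, and N9 bears three single bonds, to C8, to the methyl carbon and to C3.

The geometries come from B3LYP-D3(BJ)/def2-SVP; the barriers, electronic energies in the gas phase, count from the minimum at the reactant end of the path. Between M06-2X/def2-TZVP and ωB97M-V/def2-TZVP this step's barrier moves by +0.3 kcal/mol: from 74.8 kcal/mol to 75.1 kcal/mol. Over 282 steps of the class, computed alike, that change has a median of -0.1 kcal/mol; its middle eight tenths run from -0.8 kcal/mol to +1.0 kcal/mol: this step lies inside that span. The class's median move, -0.1 kcal/mol, is small: what counts on a next step of this class computed alike is the allowance: the barrier at M06-2X/def2-TZVP with the median added came within 1.1 kcal/mol of the barrier at ωB97M-V/def2-TZVP in eight of ten or more of these steps. For this step too the sum came within the allowance: 74.7 kcal/mol, 0.4 kcal/mol from its barrier at ωB97M-V/def2-TZVP; taken as it is, the barrier at M06-2X/def2-TZVP misses that at ωB97M-V/def2-TZVP by 0.3 kcal/mol; this step is itself among the 282 steps counted.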